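Let us start with what is drawn. In `C[O:8][C:1](=[O:2])[C:5]#N` the carbonyl carbon C1 carries three things: its own oxygen O2, the methoxy oxygen O8, and the cyano carbon C5. So O8 and C5 are both neighbours of C1, and they have no bond to each other. On the product side we have `[O+:2]#[C-:1]` and `C[O:8][C:5]#N`.

We read off what has to happen. C1 leaves with O2 as carbon monoxide, so the bond C1-C5 breaks and the bond O8-C1 breaks. The methoxy oxygen and the cyano carbon are joined in the product, so the bond O8-C5 forms. The methyl group stays on O8 and the nitrogen stays on C5 throughout. At the saddle point the atoms C1, C5 and O8 make up a three-membered ring, and O2 hangs on C1 outside that ring.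

Now the questions for the board. How high is the climb to a saddle point in which C1 gives up two neighbours in the same step? What does the step cost from end to end? And how does each answer depend on the level we ask?

We fix our convention before any energy appears: unless something else is named, an energy here is an electronic energy at B3LYP-D3(BJ)/def2-SVP in the gas phase, and a barrier is counted from the minimum at the reactant end of the path. The geometries come from B3LYP-D3(BJ)/def2-SVP, and there the optimised path has a 72.7 kcal/mol barrier in electronic energy above the minimum at the reactant end of the path at B3LYP-D3(BJ)/def2-SVP in the gas phase. From end to end, we get a 21.6 kcal/mol reaction energy in electronic energy between the minima at the two ends of the path at B3LYP-D3(BJ)/def2-SVP in the gas phase.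

We keep these structures and take the level without the dispersion term, which yields a 72.5 kcal/mol barrier in electronic energy above the minimum at the reactant end of the path at B3LYP/def2-SVP//B3LYP-D3(BJ)/def2-SVP in the gas phase. Set against our starting level, going from B3LYP-D3(BJ)/def2-SVP to B3LYP/def2-SVP//B3LYP-D3(BJ)/def2-SVP, in electronic energy in the gas phase, moves the barrier, counted from the minimum at the reactant end of the path, by 0.2 kcal/mol, which counts as about the same. The end-to-end value is a 20.7 kcal/mol reaction energy in electronic energy between the minima at the two ends of the path at B3LYP/def2-SVP//B3LYP-D3(BJ)/def2-SVP in the gas phase.

Then we turn to the remaining level, with a 77.5 kcal/mol barrier in electronic energy above the minimum at the reactant end of the path at M06-2X/def2-TZVP//B3LYP-D3(BJ)/def2-SVP in the gas phase. Alongside it stands a 14.9 kcal/mol reaction energy in electronic energy between the minima at the two ends of the path at M06-2X/def2-TZVP//B3LYP-D3(BJ)/def2-SVP in the gas phase. As for the shift, going from B3LYP-D3(BJ)/def2-SVP to M06-2X/def2-TZVP//B3LYP-D3(BJ)/def2-SVP, in electronic energy in the gas phase, raises the barrier, counted from the minimum at the reactant end of the path, by 4.8 kcal/mol.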